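`Clc1ccc([C:9]#[N+:4][S-:1])cc1.CO[C:6]#[CH:2]`

Two bonds have to be made, C9-C6 and S1-C2, and nothing has to be cut: C9-N4 and C6-C2 are triple as drawn in the reactants and stay on as ring bonds of the product, no longer triple. Now the molecules, so these notes make sense later. The sulfur-bearing partner is `Clc1ccc([C:9]#[N+:4][S-:1])cc1`. It is a three-atom chain on a benzene ring: C9 carries the ring, N4 sits in the middle with a formal plus charge, and S1 is the end of the chain with a formal minus charge and no other neighbour. The benzene ring has a chlorine para to the carbon that bears C9. The other partner is methoxyacetylene, `CO[C:6]#[CH:2]`. Its two reacting carbons are different: C6 carries the methoxy group through its oxygen, and C2 carries one hydrogen and nothing else. So the pairing as drawn is carbon end to substituted carbon, and sulfur end to the carbon with the hydrogen.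

The product is `CO[c:6]1[c:9](-c2ccc(Cl)cc2)[n:4][s:1][cH:2]1`, an isothiazole. Its new ring has five atoms. Going round from S1, the ring runs through N4, C9, C6 and C2, and back to S1. N4 and S1 stay bonded to each other, and the product is drawn with no formal charges. Now the groups. The chlorophenyl group stays on C9, which is next to N4 in the ring, and the chlorine keeps its para place on the benzene ring. The methoxy group stays on C6, which stands between C9 and C2. The hydrogen stays on C2, which is next to S1.

59 reactions that we have computed ourselves make up a card of this reaction's class: each, as drawn, a 1,3-dipolar cycloaddition of a nitrile sulfide to an alkyne, each with a path that joins its two ends; all of them are computed here along the path that bonds the substituted carbon of the alkyne to the carbon end of the dipole, and vary in the group on the nitrile sulfide's carbon and in the group on the triple bond. Energies are electronic energies at ωB97M-V/def2-TZVP//B3LYP-D3(BJ)/def2-SVP in the gas phase; a barrier counts from the separated molecules. Eight of ten barriers of the card lie between 5.0 kcal/mol and 13.3 kcal/mol; the median is 6.8 kcal/mol. The card's test on itself: each member is left out in turn and given the median of the others; the mean absolute error is 3.2 kcal/mol, and 37% of the estimates lie within two kcal/mol. Left out in its turn, this reaction is given 6.8 kcal/mol. The barrier from the calculation itself is 12.0 kcal/mol. Among the card's barriers this one lies inside the span that holds eight of ten. The estimate is 5.2 kcal/mol too low; this miss is larger than the card's mean error, 3.2 kcal/mol. At the saddle point, for C9-C6 eight of ten of the card's reactions have 2.31 Å to 2.45 Å, the card estimates 2.40 Å, and the calculation gives 2.31 Å; for S1-C2 eight of ten of the card's reactions have 2.55 Å to 2.75 Å, the card estimates 2.65 Å, and the calculation gives 2.75 Å. As judged by how far its bonds have changed, the saddle point is early.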